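I start with what is drawn. The dipole is `C=C[C:9](=[N+:5]=[N-:8])C(=O)OC`. Its carbon C9 carries a vinyl group and a methyl ester group, and it is joined to N5, which is joined to the terminal N8. The partner is `[CH:3]1=[CH:6]C1`, a three-membered ring whose double bond is C6-C3, with only hydrogens on those two carbons. C9-C6 forms and N8-C3 forms, so a new ring closes onto the small one and gives `C=C[C@]1(C(=O)OC)N=N[C@@H]2C[C@@H]21`. At the saddle point the reacting atoms make a ring of five, with the ester carbonyl group s-trans to the C9-N5 double bond.

How high is the climb? The forecaster reasoned that the ester and vinyl groups spread the negative charge of the diazo carbon and should make the dipole less reactive. It reasoned that the bent double bond of the small ring should already have part of the needed distortion built in. It therefore expected a low barrier. For the reaction energy, the forecaster argued that two pi bonds would be traded for two sigma bonds, so the step should run strongly downhill, tempered by what the fused product would still carry.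

Now I need a convention: energies are given in electronic energy at ωB97M-V/def2-TZVP//B3LYP-D3(BJ)/def2-SVP in the gas phase, unless something else is named, and a barrier is counted from the separated molecules. The saddle point stands at a 12.5 kcal/mol barrier in electronic energy above the separated molecules at ωB97M-V/def2-TZVP//B3LYP-D3(BJ)/def2-SVP in the gas phase. On that height, the blind forecast of 10.0 kcal/mol for the barrier in electronic energy above the separated molecules at ωB97M-V/def2-TZVP//B3LYP-D3(BJ)/def2-SVP in the gas phase was 2.5 kcal/mol too low. The blind forecast of -42.0 kcal/mol for the reaction energy in electronic energy between the separate, relaxed molecules of the two sides at ωB97M-V/def2-TZVP//B3LYP-D3(BJ)/def2-SVP in the gas phase was 11.9 kcal/mol too high.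

Next I walk through the kinds of energy. With zero-point energy the same saddle point has a 13.7 kcal/mol barrier in electronic energy with zero-point energy above the separated molecules at ωB97M-V/def2-TZVP//B3LYP-D3(BJ)/def2-SVP in the gas phase. For the enthalpy, going from electronic energy to enthalpy at B3LYP-D3(BJ)/def2-SVP in the gas phase moves the barrier, counted from the separated molecules, by 0.4 kcal/mol, which counts as about the same. Then comes a 25.9 kcal/mol barrier in free energy (harmonic, 1 atm) above the separated molecules at ωB97M-V/def2-TZVP//B3LYP-D3(BJ)/def2-SVP in the gas phase. As a shift, going from electronic energy to free energy (harmonic, 1 atm) at B3LYP-D3(BJ)/def2-SVP in the gas phase raises the barrier, counted from the separated molecules, by 13.5 kcal/mol.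

The treatment after Grimme lets each vibration's entropy lie between that of a harmonic oscillator and that of a free rotor, closer to the rotor the softer the vibration, while zero-point energy and enthalpy stay harmonic. With it I get a 26.2 kcal/mol barrier in free energy (low modes after Grimme, 1 atm) above the separated molecules at ωB97M-V/def2-TZVP//B3LYP-D3(BJ)/def2-SVP in the gas phase. I change the standard state and find a 24.0 kcal/mol barrier in free energy (harmonic, 1 M) above the separated molecules at ωB97M-V/def2-TZVP//B3LYP-D3(BJ)/def2-SVP in the gas phase. With both changes the calculation has a 24.3 kcal/mol barrier in free energy (low modes after Grimme, 1 M) above the separated molecules at ωB97M-V/def2-TZVP//B3LYP-D3(BJ)/def2-SVP in the gas phase.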